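Trifluoromethyl member: `C/[N:5]=[N+:2](\C)[N-:1]C(=O)CC#N.FC(F)(F)[C:4]#[CH:6]>>C[N:5]1[N:2](C)[N:1](C(=O)CC#N)[C:4](C(F)(F)F)=[CH:6]1`

Methyl member: `C/[N:5]=[N+:2](\C)[N-:1]C(=O)CC#N.C[C:4]#[CH:6]>>C[N:5]1[N:2](C)[N:1](C(=O)CC#N)[C:4](C)=[CH:6]1`

Taken from left to right as drawn, each of the two reactions is a 1,3-dipolar cycloaddition of an azimine to an alkyne.

Same in both members: the left-hand side holds the azimine `C/[N:5]=[N+:2](\C)[N-:1]C(=O)CC#N`, a chain of three nitrogens. N5 carries a methyl group and is double-bonded to N2. N2 carries a second methyl group and a formal plus charge, and is singly bonded to N1. N1 carries a formal minus charge and the cyanoacetyl group. Its partner on the left is a terminal alkyne, with C4 triple-bonded to C6 and a hydrogen on C6: `C#CC(F)(F)F` in the trifluoromethyl member, `C#CC` in the methyl member.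

The right-hand side is a single molecule, `C[N:5]1[CH:6]=[C:4](C(F)(F)F)[N:1](C(=O)CC#N)[N:2]1C` for the trifluoromethyl member and `C[C:4]1=[CH:6][N:5](C)[N:2](C)[N:1]1C(=O)CC#N` for the methyl member: a five-membered ring of N5, N2, N1, C4 and C6. Two bonds stand there that the left-hand side lacks: N5-C6 and N1-C4. As drawn, no link between two atoms is gone, but N5-N2 drops to a single bond, and C6-C4, a triple bond on the left, is a double bond on the right. The formal charges on N2 and N1 are gone.

The one changed group is the substituent on C4: trifluoromethyl in one member, methyl in the other. On the left it stands directly on C4, an alkyne carbon whose bonds change. On the right it stands on that same atom, now a ring carbon bonded to N1 and C6.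

Lower means further towards the negative; at 1.0 kcal/mol or less apart, two reaction energies are too close to call; what is compared throughout is the electronic reaction energy in the gas phase; at neither level is a structure relaxed again: reactants and products stand as optimised at B3LYP-D3(BJ)/def2-SVP; one definition serves both members: right-hand side less left-hand side, taken between the separate, relaxed molecules of the two sides.

Taken at B3LYP/def2-SVP, the reaction energy is -58.6 kcal/mol in the trifluoromethyl member's case and -55.6 kcal/mol in the methyl member's: a difference of 3.0 kcal/mol, and the trifluoromethyl member lies lower.

At B3LYP-D3(BJ)/def2-SVP the trifluoromethyl member shows a reaction energy of -65.2 kcal/mol, the methyl member one of -61.9 kcal/mol; the difference comes to 3.3 kcal/mol, and the lower value belongs to the trifluoromethyl member.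

On paper, the methyl member's reaction forwards and the trifluoromethyl member's backwards add up to an exchange, whose energy is the methyl member's reaction energy less the trifluoromethyl member's.

From B3LYP/def2-SVP to B3LYP-D3(BJ)/def2-SVP, -6.6 kcal/mol is the shift of the trifluoromethyl member's reaction energy and -6.3 kcal/mol that of the methyl member's; with its sign, the difference is +3.0 kcal/mol before and +3.3 kcal/mol after the change, 0.3 kcal/mol apart.

For this class the count runs over 590 pairs, which draw on 390 reactions: a reaction energy shifts by 8.0 kcal/mol in the median, a difference by 0.5 kcal/mol (sizes only); eight in ten differences change by 0.9 kcal/mol at most; ranking is possible at B3LYP/def2-SVP for 477 pairs: at B3LYP-D3(BJ)/def2-SVP the ranking comes out the same in 439, opposite in none, too close to call in 38; this pair is one of the pairs counted for the class.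

For one more pair from the class, take the difference as it stands at B3LYP/def2-SVP and use that value at B3LYP-D3(BJ)/def2-SVP: eight pairs out of ten stay within 0.9 kcal/mol; the lower member stays the lower in 439 of 477 pairs that can be ranked; a difference changes by 0.5 kcal/mol in the median, a reaction energy on its own shifts by 8.0 kcal/mol: at least twice as much; agreement between the two settings is counted; the accuracy of either level is a separate matter.

For this pair the rule is off by 0.3 kcal/mol, a miss within the 0.9 kcal/mol that covers eight pairs in ten; the ranking is the same both times: the trifluoromethyl member lies lower at B3LYP/def2-SVP and at B3LYP-D3(BJ)/def2-SVP.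

How often such an estimate holds was counted on some computed cases of the class; for further cases it may hold less often.

On the same geometries the more reliable ωB97M-V/def2-TZVP gives reaction energies of -62.8 kcal/mol for the trifluoromethyl member and -60.6 kcal/mol for the methyl member.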